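How high is the barrier when one aromatic ring has to swing past another? Start with the drawing, and keep your eye on the single bond that joins the rings. The step, each time, is a rotation around the bond linking two aromatic rings, through the flat form. You will meet three molecules here, and you read each one in the same order: find the axis, name the rings it joins, then walk around the atoms that flank it. Behind both geometries and energies stands OrbMol v2, a neural network potential. Take the first drawing, `c1(CNc2nc3cccc[c:5]3[c:2](-[c:6]3[c:7]([CH3:1])ccc[cH:4]3)[n:3]2)ccccc1`, compound P. A benzene ring carrying a methyl group sits on C2 of a quinazoline, and the carbon between the nitrogens of the pyrimidine ring of that quinazoline holds a benzylamino group. What guards the turn? Of the four atoms beside the axis of compound P, C4 bears a hydrogen, C7 bears a methyl group, N3 is bare and C5 belongs to a fused ring. Which atoms meet as the rings pass? In the flat form of compound P C7 lines up with N3, and C4 with C5.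

Now turn to `n1c2c(nc(n[c:15]2[n:9](-[c:8]2[cH:11]cc(OC)c[c:14]2C)[c:10]1[CH3:12])C)NC(C1CC1)C1CC1`, compound Q. Here the axis is N9-C8, with a nitrogen at one end. A phenyl ring with a methoxy group opposite C8 hangs on a purine, and the pyrimidine ring of that purine carries a methyl group and an amino group whose carbon holds two cyclopropyl rings. Next to the axis of compound Q, C14 bears a methyl group, C11 bears a hydrogen, C10 bears a methyl group and C15 belongs to a fused ring. In the flat form of compound Q C10 lines up with C11, and C15 with C14.

Last comes `[c:17]1([c:16](C)ccc([cH:19]1)Cl)-[n:23]1[c:21]2[O:18]C[C@@H]3[C@H](c2c(C)[n:20]1)c1c(nc2c(cccc2)c1)SC3`, compound R. A phenyl ring with a chlorine atom sits on a pyrazole, and the pyrazole is fused through an oxygen-bearing ring to a sulfur-bearing ring and on to a quinoline. Around N23-C17 of compound R, N20 is bare, C21 belongs to a fused ring, C19 bears a hydrogen and C16 bears a methyl group. Going through the plane brings C21 of compound R past C19 and N20 past C16.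

How do the barriers rank? Hold that question while you fix the ground under the numbers. The potential was trained to match ωB97M-V/def2-TZVPD. Now set your zero. Numbers mean gas-phase electronic energy, counted from the starting minimum. The first path runs over a saddle point 14.7 kcal/mol above the start for compound P. Each barrier comes from one starting conformer only. How far do the rings turn along the way? The twist of one ring against the other of compound P goes from about 65° in the starting form to 10° at the top of the barrier and to about 65° in the final form. At the top of the barrier, where C7 of compound P meets N3, H1···N3 is down to 2.42 Å. The end of compound P lies at 0.0 kcal/mol against the start, which counts as level.

On the second drawing you find a climb of 25.1 kcal/mol to the saddle point for compound Q. The angle between the two ring planes of compound Q is about 75° in the starting form, 0° at the top of the barrier and about 75° in the final form. At the top of the barrier, where C10 of compound Q meets C11, H12···H11 is down to 1.89 Å. End minus start of compound Q comes to 0.0 kcal/mol, and the two count as level.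

The third path crosses a saddle point 4.8 kcal/mol above the start for compound R. The twist about N23-C17 of compound R reads 0° at the top of the barrier, against about 55° in the starting form and about 50° in the final form. On the edge where C21 of compound R faces C19, the closest contact at the top of the barrier is O18···H19 at 2.05 Å. The end of compound R lies at 0.1 kcal/mol against the start, which counts as level.

Now you can answer the ranking question. The barriers rise in the order compound R, compound P, compound Q. Look back at the three drawings, with their different cores and side groups. These are different molecules, so a gap in barrier need not come from the axis alone. One last remark concerns the paths themselves. Each molecule has one computed transition state here, and more may exist.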